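Two bonds have to break in `c1coc([C:5]2(c3ncco3)[N:7]=[N:4][CH2:6][S:2]2)n1>>c1coc([C-:5](c2ncco2)[S+:2]=[CH2:6])n1.[N:7]#[N:4]`: C6-N4 and N7-C5. No pair of atoms that stood apart in the reactant is drawn as newly bonded. The five-membered ring of `c1coc([C:5]2(c3ncco3)[N:7]=[N:4][CH2:6][S:2]2)n1` runs through C5, N7, N4, C6 and S2, and C5 carries two oxazole rings. Opening both carbon-nitrogen bonds releases N4 and N7 as `[N:7]#[N:4]`, and N4-N7, drawn double in the ring, is drawn triple in that small molecule. C6-S2 rises to a double bond. C5 stays bonded to S2 and bears a formal negative charge in `[CH2:6]=[S+:2][C-:5](c1ncco1)c1ncco1`, where S2 bears a formal positive charge.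

The step drawn here, read from left to right, is a loss of dinitrogen from a 2,5-dihydro-1,3,4-thiadiazole to a reactive thiocarbonyl ylide, which goes on to a thiirane in the Barton-Kellogg olefination.

The saddle point and the minima on both sides were optimised at B3LYP-D3(BJ)/def2-SVP in the gas phase. Every other level named below is a single point on those optimised structures. How high does the saddle point stand above the reactant at each level? How large is the reaction energy at each? And how far does each barrier lie from the value at the geometry's own level?

What follows is electronic energy at B3LYP-D3(BJ)/def2-SVP in the gas phase wherever nothing else is named, with each barrier counted from the reactant at its lowest located minimum. The geometry's own level places the step at a barrier of 13.4 kcal/mol in electronic energy above the reactant at its lowest located minimum at B3LYP-D3(BJ)/def2-SVP in the gas phase. The first of the single points returns a barrier of 20.7 kcal/mol in electronic energy above the reactant at its lowest located minimum at M06-2X/6-311+G(d,p)//B3LYP-D3(BJ)/def2-SVP in the gas phase. The second returns a barrier of 21.8 kcal/mol in electronic energy above the reactant at its lowest located minimum at ωB97M-V/def2-TZVP//B3LYP-D3(BJ)/def2-SVP in the gas phase. The remaining two carry one name and differ in basis set. One of them comes to a barrier of 23.7 kcal/mol in electronic energy above the reactant at its lowest located minimum at ωB97X-D/def2-SVP//B3LYP-D3(BJ)/def2-SVP in the gas phase. The other comes to a barrier of 20.5 kcal/mol in electronic energy above the reactant at its lowest located minimum at ωB97X-D/def2-TZVP//B3LYP-D3(BJ)/def2-SVP in the gas phase.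

Now the reaction energies, taken in the same sequence of levels. The geometry's own level comes out with a reaction energy of -9.5 kcal/mol in electronic energy between the separate, relaxed molecules of the two sides at B3LYP-D3(BJ)/def2-SVP in the gas phase. The first single point returns a reaction energy of -7.1 kcal/mol in electronic energy between the separate, relaxed molecules of the two sides at M06-2X/6-311+G(d,p)//B3LYP-D3(BJ)/def2-SVP in the gas phase. Next stands a reaction energy of -9.7 kcal/mol in electronic energy between the separate, relaxed molecules of the two sides at ωB97M-V/def2-TZVP//B3LYP-D3(BJ)/def2-SVP in the gas phase. The pair that differ in basis set give a reaction energy of -3.1 kcal/mol in electronic energy between the separate, relaxed molecules of the two sides at ωB97X-D/def2-SVP//B3LYP-D3(BJ)/def2-SVP in the gas phase, and a reaction energy of -11.5 kcal/mol in electronic energy between the separate, relaxed molecules of the two sides at ωB97X-D/def2-TZVP//B3LYP-D3(BJ)/def2-SVP in the gas phase.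

That leaves the distance of each barrier from the geometry's own level, again in the same sequence. To begin with, set against B3LYP-D3(BJ)/def2-SVP, M06-2X/6-311+G(d,p)//B3LYP-D3(BJ)/def2-SVP raises the barrier, counted from the reactant at its lowest located minimum, by 7.3 kcal/mol, both in electronic energy in the gas phase. For the second single point, set against B3LYP-D3(BJ)/def2-SVP, ωB97M-V/def2-TZVP//B3LYP-D3(BJ)/def2-SVP raises the barrier, counted from the reactant at its lowest located minimum, by 8.4 kcal/mol, both in electronic energy in the gas phase. Turning to the pair, set against B3LYP-D3(BJ)/def2-SVP, ωB97X-D/def2-SVP//B3LYP-D3(BJ)/def2-SVP raises the barrier, counted from the reactant at its lowest located minimum, by 10.3 kcal/mol, both in electronic energy in the gas phase. For its other member, set against B3LYP-D3(BJ)/def2-SVP, ωB97X-D/def2-TZVP//B3LYP-D3(BJ)/def2-SVP raises the barrier, counted from the reactant at its lowest located minimum, by 7.1 kcal/mol, both in electronic energy in the gas phase.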